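Which bonds have to be made and broken when `COC(=O)[C:2]([C:5](C(=O)C(F)(F)F)=[CH2:9])=[N+:6]=[N-:1]>>COC(=O)[C:2]1=[C:5](C(=O)C(F)(F)F)[CH2:9][N:1]=[N:6]1` runs from left to right, and what does each reacting atom bear at the end?

As drawn, from left to right, this step is a 1,5-electrocyclisation of a vinyldiazo compound to a 3H-pyrazole.

Let us take the bonds one at a time. One new bond has to be made: C9-N1. No bond has to break outright; the other changes are changes of bond order. C5-C2 rises to a double bond, and C9-C5 and C2-N6 each drop to a single bond. N6-N1 is drawn as a double bond on both sides of the arrow, so the drawing alone asks for no change there.

Now look at where these atoms sit in the reactant. The molecule is an open chain with no ring in it. Its reacting atoms run N1, N6, C2, C5, C9, five atoms in a row, with N1 at one end and C9 at the other. The diazo unit is N1 and N6 on C2, with the formal negative charge on N1 and the formal positive charge on N6. C2 also carries the methyl ester group. C5 carries the trifluoroacetyl group, and C9 is a methylene end with two hydrogens. No bond inside the ester or the trifluoroacetyl group changes.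

The product holds a five-membered ring, made of three carbons and two nitrogens. In that ring C9 bears its two hydrogens and has N1 as a new neighbour, and the drawing carries no formal charges. C2 keeps the ester group and C5 keeps the trifluoroacetyl group, one on each carbon of the new ring double bond.

B3LYP-D3(BJ)/def2-SVP, gas phase, for energies, geometries and harmonic frequencies alike; in this class one molecule passes through the saddle point, and both barriers count from the reactant at its lowest located minimum.

Vibrations keep half a quantum each even at absolute zero: the zero-point energy; its change on the way to the saddle point goes into the barrier.

28.6 kcal/mol in electronic energy, 27.5 kcal/mol with zero-point energy: a correction of -1.1 kcal/mol.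

Four in five of 57 counted reactions of the class show a correction from -1.2 kcal/mol to -0.8 kcal/mol, median -1.0 kcal/mol.

A margin of 0.2 kcal/mol around the electronic barrier less 1.0 kcal/mol took in at least four in five of these reactions: keep it for a further reaction.

Here: 27.6 kcal/mol with the median correction, 27.5 kcal/mol by the calculation: 0.1 kcal/mol apart, inside the margin.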